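Bonds to make and break, read off `N#C[C:8]1=[C:4](c2ccccc2F)[C@@H:1]2O[C@H:7]1[CH:2]=[CH:5]2>>N#C[C:8]#[C:4]c1ccccc1F.o1[cH:1][cH:5][cH:2][cH:7]1`: C1-C4 and C7-C8 break, and no pair of atoms that starts apart ends up bonded. The step drawn here, read from left to right, is a retro-Diels-Alder loss of an alkyne from a 7-oxanorbornadiene to a furan.

The left side is a single molecule, a six-membered carbon ring spanned by an oxygen bridge. C1 and C7 are the bridgeheads, each carrying one hydrogen along with the bridge oxygen. Two carbon links run between them: C4 and C8 on one side, joined by a double bond, and C5 and C2 on the other, also joined by a double bond. C8 carries the cyano group and C4 an ortho-fluorophenyl group, two different substituents on the two ends of that double bond. The fluorine stands on the ring carbon next to the one bonded to C4.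

Cutting the two bonds splits the carbon skeleton into a two-carbon unit, C8 and C4, and a four-carbon unit, C1, C5, C2 and C7, and the oxygen leaves with the four-carbon unit. The right side therefore has two molecules. One is the alkyne, where C8-C4 is now a triple bond. The other is furan itself, a five-membered ring of four carbons and one oxygen, with one hydrogen on each carbon. In it C1-C5 rises to a double bond, C2-C7 rises to a double bond, and C5-C2 drops to a single bond.

Both reaction energies are taken between the separate, relaxed molecules of the two sides, the reactant side's energy being taken off the product side's; in this class one molecule becomes two; the geometries, the harmonic frequencies and the energies all come from one level, B3LYP-D3(BJ)/def2-SVP in the gas phase; 298.15 K, every species an ideal gas at 1 atm. This step's reaction energy: 14.8 kcal/mol in electronic energy, -1.7 kcal/mol in free energy; the correction is -16.5 kcal/mol. By itself the entropy term is -14.5 kcal/mol: each of the two products has translation and rotation of its own, where the one reactant had a single share; the rest of the correction, -2.0 kcal/mol, is zero-point energy and thermal enthalpy. Over all 8,144 computed steps in which one molecule becomes two, whatever their class, none larger than 24 non-hydrogen atoms, -15.1 kcal/mol is the median correction, and from -17.1 kcal/mol to -13.3 kcal/mol lie four in five; for a similar step of a class not counted here: take 15.1 kcal/mol off its electronic reaction energy; margin 2.0 kcal/mol. The margin is too narrow for some kinds of splitting, though, which take off about 18 kcal/mol. Set apart as this class, 242 counted steps show a median correction of -15.6 kcal/mol, with -17.3 kcal/mol to -14.8 kcal/mol for four in five; this step's own correction lies inside that range. To estimate the reaction energy in free energy of a further step of this class, take 15.6 kcal/mol off its electronic reaction energy and allow 1.7 kcal/mol (how far that range reaches from its median); neither margin says how accurate a reaction energy is at this level: each measures the spread of the correction. For this step the count of molecules alone leads to -0.3 kcal/mol, the calculation to -1.7 kcal/mol: a gap of 1.4 kcal/mol, inside the count's margin of 2.0 kcal/mol. By the class's rule the estimate is 14.8 kcal/mol less 15.6 kcal/mol, or -0.8 kcal/mol: a gap of 0.9 kcal/mol to the computed -1.7 kcal/mol, inside that rule's margin of 1.7 kcal/mol; here the class's rule comes nearer. With the geometries unchanged, a better level, ωB97M-V/def2-TZVP, gives this step an electronic reaction energy of +19.0 kcal/mol. In free energy that makes +2.5 kcal/mol, so the sign there depends on the level.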